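Take nothing on trust but the drawing: `COc1cccc([C:4]([O:6][CH2:8][CH:1]=[CH2:2])=[CH2:5])c1>>COc1cccc([C:4](=[O:6])[CH2:5][CH2:2][CH:1]=[CH2:8])c1`. C4 carries a benzene ring with a methoxy group on it, is double-bonded to the methylene end C5 and is single-bonded to O6. From O6 the chain runs through the methylene group C8 to C1, and C1 is double-bonded to the methylene end C2. Six atoms thus lie in one chain: C5, C4, O6, C8, C1 and C2. The drawing demands two changes of connection: C5-C2 forms and O6-C8 breaks. C5-C4 drops to a single bond and C4-O6 rises to a double bond. C1-C2 drops to a single bond and C8-C1 rises to a double bond.

As drawn, from left to right, this step is a Claisen-type [3,3]-sigmatropic rearrangement of an allyl vinyl or allyl aryl ether, sulfide or amine.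

From the structures one would expect all of this in a single stage, with no intermediate. The forecaster reasoned that the carbonyl group gained at C4 would make the step strongly downhill. A downhill step should have its transition state before the midpoint. The forecaster argued that reorganizing six atoms would keep it from being very early, and it concluded that the transition state would be central. The forecaster assumed that the boat arrangement of these six atoms would be costly. The forecaster reasoned that the methoxy-bearing aryl group on C4 could ease the loosening of the carbon-oxygen bond, but that the boat penalty would outweigh this help. The forecaster reasoned that the weak O6-C8 bond would lengthen readily and that the far-apart C5 and C2 would bond reluctantly. It concluded that O6-C8 would change before C5-C2.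

Now for the numbers: the level is B3LYP-D3(BJ)/def2-SVP in the gas phase, the energies are given in electronic energy and a barrier is counted from the minimum at the reactant end of the path, unless something else is named. The transition state computed for this step is a boat; the chair lies lower in energy. Bond orders are Wiberg bond orders in the IAO basis.

How far apart are C5 and C2 near the start of the stretch, and how long is O6-C8? At 3% of the stretch of the path in which the bonds change, the electronic energy at B3LYP-D3(BJ)/def2-SVP in the gas phase is 14.2 kcal/mol above the minimum at the reactant end of the path, with C5-C2 at 2.74 Å (bond order 0.04), O6-C8 at 1.49 Å (0.87).

Where does the transition state lie? 41% of the stretch of the path in which the bonds change lies before the transition state. On the balance of the two bonds, the blind forecast that the transition state would be central holds: at the transition state the two forming and breaking bonds stand, on average, at 42% of their change in bond order; under 40% counts as early and over 60% as late, so it is central; the per cent of the stretch measures something else, the place on the way.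

Do C5-C2 and O6-C8 change in one sweep or one after the other? The blind forecast that the path would run in one stage holds: along the path the bonds change in one stage. As to the sequence, the forecast that O6-C8 would change before C5-C2 along the path has the numbers leaning for it: the bond orders later in the stretch put O6-C8 ahead, though the lead is not large enough on every measure for a firm call.

How high is the transition state? The calculation gives a barrier of 32.7 kcal/mol at ωB97M-V/def2-TZVP//B3LYP-D3(BJ)/def2-SVP in the gas phase, in electronic energy, above the minimum at the reactant end of the path. On the path's own energies the figure is a barrier of 27.2 kcal/mol at B3LYP-D3(BJ)/def2-SVP in the gas phase, in electronic energy, above the minimum at the reactant end of the path. The blind forecast of 30.0 kcal/mol for the barrier in electronic energy above the minimum at the reactant end of the path at B3LYP-D3(BJ)/def2-SVP in the gas phase was 2.8 kcal/mol too high.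

Is C5-C2 a real bond yet, and does anything remain of O6-C8? At 73% of the stretch of the path in which the bonds change, the electronic energy at B3LYP-D3(BJ)/def2-SVP in the gas phase is 14.4 kcal/mol above the minimum at the reactant end of the path, with C5-C2 at 2.00 Å (bond order 0.73), O6-C8 at 2.24 Å (0.11). The point at 73% of that stretch is not the path's end: its energy stands 35.6 kcal/mol above the minimum at the product end of the path. The calculation finds a reaction energy of -21.2 kcal/mol at B3LYP-D3(BJ)/def2-SVP in the gas phase, in electronic energy, between the minima at the two ends of the path.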